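`C[N+:2](=[CH2:9])[C-:3](C(F)(F)F)[C:7](CC#N)=[O:6]`

Notes to self, structures before anything else. On the left, N2 carries a formal plus charge, a methyl group and a double bond to the methylene end C9. Its neighbour C3 carries the formal minus charge and the trifluoromethyl group. C3 is also bonded to C7, the carbonyl carbon, which holds the oxygen O6 and a methylene bearing the cyano group. So the two ends of this chain are C9 and O6, with N2, C3 and C7 between them.

The step as drawn: `C[N+:2](=[CH2:9])[C-:3](C(F)(F)F)[C:7](CC#N)=[O:6]>>C[N:2]1[CH2:9][O:6][C:7](CC#N)=[C:3]1C(F)(F)F`

As drawn, from left to right, this step is a ring closure of an acyl azomethine ylide to a 4-oxazoline.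

Reading the right-hand side, the product is a five-membered ring with one nitrogen and one oxygen in it. C9-O6 forms. Going by the drawing, C7-O6 drops to a single bond, C3-C7 rises to a double bond and N2-C9 drops to a single bond. The formal charges are gone from the right-hand side, and the methyl, trifluoromethyl and cyano-bearing groups stay on their atoms.

Things to pin down: how high is the barrier for this closure, from which starting point is it counted, and how far does the number move from one level to another?

For the energies, here the level is ωB97M-V/def2-TZVP//B3LYP-D3(BJ)/def2-SVP in the gas phase, energies are told in electronic energy and a barrier is measured from the reactant at its lowest located minimum, save where something else is named. The saddle point for this closure lies at a barrier of 3.2 kcal/mol at ωB97M-V/def2-TZVP//B3LYP-D3(BJ)/def2-SVP in the gas phase, in electronic energy, above the reactant at its lowest located minimum.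

Now the starting point. The whole step happens inside one molecule, which leaves the minimum at the reactant end of the path as the other place to count from. What does the count look like from that end? The calculation has a barrier of 3.2 kcal/mol at ωB97M-V/def2-TZVP//B3LYP-D3(BJ)/def2-SVP in the gas phase, in electronic energy, above the minimum at the reactant end of the path.

Next, the level of theory, with the geometries left as they are. The barrier in electronic energy above the reactant at its lowest located minimum in the gas phase, always with the saddle point and the minima on both sides as optimised at B3LYP-D3(BJ)/def2-SVP, comes to 5.9 kcal/mol at B3LYP-D3(BJ)/def2-SVP, 4.9 kcal/mol at B3LYP/6-31G(d), 6.9 kcal/mol at M06-2X/6-31G(d), 4.6 kcal/mol at PBE0-D3(BJ)/def2-SVP and 3.2 kcal/mol at ωB97M-V/def2-TZVP.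

Each of these can also be set against the level that produced the geometries, so I'll note two such comparisons. For the first, in electronic energy in the gas phase, the change from B3LYP-D3(BJ)/def2-SVP to M06-2X/6-31G(d)//B3LYP-D3(BJ)/def2-SVP moves the barrier, counted from the reactant at its lowest located minimum, by 1.0 kcal/mol: the two values count as about the same. For the second, in electronic energy in the gas phase, the change from B3LYP-D3(BJ)/def2-SVP to PBE0-D3(BJ)/def2-SVP//B3LYP-D3(BJ)/def2-SVP lowers the barrier, counted from the reactant at its lowest located minimum, by 1.3 kcal/mol.

Last, where the closure leads. The step has a reaction energy of -7.3 kcal/mol at B3LYP-D3(BJ)/def2-SVP in the gas phase, in electronic energy, between the minima at the two ends of the path. It also has a reaction energy of -14.0 kcal/mol at ωB97M-V/def2-TZVP//B3LYP-D3(BJ)/def2-SVP in the gas phase, in electronic energy, between the minima at the two ends of the path.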